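`N/[C:9](=[O+:4]/[CH3:2])[NH:6][O-:5]`

Student: If a paper quotes a barrier for this methyl shift, how much does that number depend on the level it was obtained at?

Tutor: Begin with the bonds. C2-O5 forms and C2-O4 breaks, and that is the whole step as far as connectivity goes: the methyl carbon C2 leaves one oxygen and arrives at another. In the reactant `N/[C:9](=[O+:4]/[CH3:2])[NH:6][O-:5]` the methyl group hangs on O4, which carries a formal positive charge and is drawn with a double bond to C9. On the other side of C9 stands N6, and N6 bears O5, which carries the formal negative charge. In the product `N[C:9](=[O:4])[NH:6][O:5][CH3:2]` both formal charges are gone, O4 is a plain carbonyl oxygen on C9, and the methyl group is attached to O5.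

Now trace the atoms that take part: C2, O4, C9, N6, O5, and back to C2. At the saddle point these reacting atoms form a ring of five, with the methyl carbon held between the oxygen it is leaving and the oxygen it is joining.

That leaves open what the structures alone do not tell. How high is the climb to that saddle point? How does the value move when the dispersion term is left out, and how does it move at another level with another basis set?

To speak of energies we need a convention: the level is B3LYP-D3(BJ)/def2-SVP in the gas phase and the energies are given in electronic energy, unless something else is named; a barrier is counted from the minimum at the reactant end of the path. The saddle point and the minima on both sides were optimised at that level, and every other level is a single point on those same structures.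

For the climb at the geometry's own level the calculation gives a 35.8 kcal/mol barrier in electronic energy above the minimum at the reactant end of the path at B3LYP-D3(BJ)/def2-SVP in the gas phase. The energy change across the step comes out as a reaction energy of -29.7 kcal/mol in electronic energy between the minima at the two ends of the path at B3LYP-D3(BJ)/def2-SVP in the gas phase.

Now comes the second level on the same structures. The result is a 36.2 kcal/mol barrier in electronic energy above the minimum at the reactant end of the path at B3LYP/def2-SVP//B3LYP-D3(BJ)/def2-SVP in the gas phase. As for the size of that change, at B3LYP-D3(BJ)/def2-SVP, in electronic energy, the D3(BJ) dispersion term moves the barrier, counted from the minimum at the reactant end of the path, by 0.4 kcal/mol, which counts as about the same. The two ends of the path are then separated by a reaction energy of -29.8 kcal/mol in electronic energy between the minima at the two ends of the path at B3LYP/def2-SVP//B3LYP-D3(BJ)/def2-SVP in the gas phase.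

Finally, the third level on the same structures yields a 36.6 kcal/mol barrier in electronic energy above the minimum at the reactant end of the path at ωB97M-V/def2-TZVP//B3LYP-D3(BJ)/def2-SVP in the gas phase. For the two ends of the path it finds a reaction energy of -32.3 kcal/mol in electronic energy between the minima at the two ends of the path at ωB97M-V/def2-TZVP//B3LYP-D3(BJ)/def2-SVP in the gas phase. Set against the geometry's own level, going from B3LYP-D3(BJ)/def2-SVP to ωB97M-V/def2-TZVP//B3LYP-D3(BJ)/def2-SVP, in electronic energy in the gas phase, moves the barrier, counted from the minimum at the reactant end of the path, by 0.8 kcal/mol, which counts as about the same.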